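In `O=[C:5]=[C:9](Cl)Cl.[CH:3]#[CH:1]>>O=[C:5]1[C:9](Cl)(Cl)[CH:1]=[CH:3]1`, the bonds to be made are C9-C1 and C5-C3, and the bonds that give up order are C9-C5 and C3-C1.

As drawn, from left to right, this step is a [2+2] cycloaddition of a ketene with an alkyne to a cyclobutenone.

What is the first molecule? `O=[C:5]=[C:9](Cl)Cl` is the ketene. Its C5 stands between two double bonds, one to oxygen and one to C9, and bears nothing else. C9 bears two chlorine atoms, and these are its only other neighbours.

What is the second molecule? `[CH:3]#[CH:1]` is the alkyne. C1 and C3 are joined by a triple bond, and each bears one hydrogen. As drawn, the two ends are alike, and only the labels tell them apart.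

Which atoms of the two molecules meet? C9 joins C1, and C5 joins C3. Each new bond runs from the ketene to the alkyne. C9-C1 forms at the carbon with the two chlorine atoms, and C5-C3 forms at the carbon with the oxygen. The two ends of the ketene differ as drawn, and the two new bonds differ with them.

What becomes of the old multiple bonds? C9-C5 drops to a single bond. C3-C1 drops to a double bond. The double bond from C5 to oxygen stays as drawn, and no atom leaves.

What is new in the product? `O=[C:5]1[C:9](Cl)(Cl)[CH:1]=[CH:3]1` has a four-membered ring of carbon atoms, made up of C9, C1, C3 and C5. C5 is now a ring carbonyl carbon, C9 is a ring carbon that bears both chlorine atoms, and C1 and C3 carry the ring's double bond, with one hydrogen each.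

Counted from the separated molecules; in this class two molecules meet at the saddle point; all at B3LYP-D3(BJ)/def2-SVP, geometries and harmonic frequencies too, as ideal gases at 298.15 K and 1 atm each. Added here are the changes in zero-point energy and thermal enthalpy and the entropy term, which is minus the temperature times the change in entropy. In electronic energy 15.6 kcal/mol, in free energy 25.3 kcal/mol: this reaction's correction comes to +9.7 kcal/mol. By itself the entropy term is +10.3 kcal/mol: two molecules that moved freely are one unit at the saddle point, and that motion is now vibration. 70 reactions of the class are counted: their median correction is +11.9 kcal/mol, and four of five run from +10.2 kcal/mol to +13.6 kcal/mol; here it lies under that range. Among these reactions a correction of +11.9 kcal/mol brought the electronic barrier to the one in free energy, within a margin of 1.7 kcal/mol, in at least four cases in five. Here: 27.5 kcal/mol by the sum, 25.3 kcal/mol by the calculation: 2.2 kcal/mol apart, outside the margin.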